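The one bond that has to break in `COC(OC)[C@@:2](C1CC1)([C:1](=[O:6])[O-:9])[N+:8]([O-])=[O:3]>>COC(OC)[C:2](C1CC1)=[N+:8]([O-])[O-:3].[C:1](=[O:6])=[O:9]` is C1-C2, and no bond forms as drawn. As drawn, from left to right, this step is a loss of carbon dioxide from a nitroacetate anion. In the reactant, C2 carries the carboxylate carbon C1, the nitro nitrogen N8, a cyclopropyl group and a dimethoxymethyl group. C1 departs with O6 and O9 as carbon dioxide. As drawn, O9-C1 rises to a double bond, C2-N8 rises to a double bond and N8-O3 drops to a single bond. N8 stays positive, and the formal negative charge drawn on O9 in the reactant stands on O3 in the product. How high is the saddle point of this step? From which point is that height counted, and how does the number change with the level of theory? Where does the step end in energy?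

An answer needs a stated convention: unless something else is named, an energy here is an electronic energy at ωB97M-V/def2-TZVP on geometries from B3LYP-D3(BJ)/ma-def2-SVP (with p functions on hydrogen) in a conductor-like polarizable continuum model of water and a barrier is counted from the reactant at its lowest located minimum; the geometries were optimised in that medium too. The calculation gives the saddle point a 15.4 kcal/mol barrier above the reactant at its lowest located minimum, in electronic energy at ωB97M-V/def2-TZVP//B3LYP-D3(BJ)/ma-def2-SVP (with p functions on hydrogen) in a conductor-like polarizable continuum model of water. The reactant at its lowest located minimum is one starting point for the count. The minimum at the reactant end of the path is a starting point of its own. Counted from there, the same saddle point carries a 15.0 kcal/mol barrier above the minimum at the reactant end of the path, in electronic energy at ωB97M-V/def2-TZVP//B3LYP-D3(BJ)/ma-def2-SVP (with p functions on hydrogen) in a conductor-like polarizable continuum model of water.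

One set of structures, the saddle point and the minima on both sides as optimised at B3LYP-D3(BJ)/ma-def2-SVP (with p functions on hydrogen), gives a barrier in electronic energy above the reactant at its lowest located minimum in a conductor-like polarizable continuum model of water of 10.6 kcal/mol at B3LYP-D3(BJ)/ma-def2-SVP (with p functions on hydrogen), 8.9 kcal/mol at B3LYP-D3(BJ)/def2-TZVP, 13.7 kcal/mol at M06-2X/def2-TZVP, 11.9 kcal/mol at PBE0-D3(BJ)/def2-TZVP and 15.4 kcal/mol at ωB97M-V/def2-TZVP.

There remains the end of the path, which holds the anion `COC(OC)C(C1CC1)=[N+]([O-])[O-]` and carbon dioxide, `O=C=O`. The step has a 5.9 kcal/mol reaction energy between the minima at the two ends of the path, in electronic energy at ωB97M-V/def2-TZVP//B3LYP-D3(BJ)/ma-def2-SVP (with p functions on hydrogen) in a conductor-like polarizable continuum model of water. The path shows a 3.2 kcal/mol reaction energy between the minima at the two ends of the path, in electronic energy at B3LYP-D3(BJ)/ma-def2-SVP (with p functions on hydrogen) in a conductor-like polarizable continuum model of water.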